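As drawn, the reactant `C/[N:9]=[C:6](\c1ccc(C2OCCO2)cc1)[N:1]=[N+:5]=[N-:2]` has a methyl group on N9, a para-substituted phenyl ring on C6, and an azide group attached to C6 through N1. N9 and C6 are joined by a double bond, so C6 has three neighbours: N9, N1 and a carbon of the phenyl ring. The azide chain runs N1, N5, N2, with a formal positive charge on N5 and a formal negative charge on the terminal atom N2. Para to the point where the phenyl ring meets C6 stands a dioxolane ring. That ring has five members: two oxygen atoms, two methylene carbons, and the carbon between the oxygen atoms, which bears the phenyl ring. Its atoms take part in none of the bonds that change.

Reactant and product are isomers, and the reaction is a ring closure within one molecule. The terminal azide atom N2 and the methyl-bearing atom N9 become bonded: N9-N2 forms. In the same step, with the product read in localised bonds, N9-C6 and N1-N5 each drop to a single bond and C6-N1 rises to a double bond. N1 links C6 to N5 in both structures.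

The product `C[n:9]1[n:2][n:5][n:1][c:6]1-c1ccc(C2OCCO2)cc1` is a tetrazole. Its ring has five members, four nitrogen atoms and one carbon atom, and its drawing carries no formal charge. The ring runs N9, C6, N1, N5, N2 and back to N9. The methyl group remains on N9, now a ring atom between C6 and N2. The phenyl ring remains on C6, now a ring atom between N9 and N1. The dioxolane ring remains para on the phenyl ring, unchanged as drawn.

This reaction's class has a card, which rests on 32 reactions of our own computing; each is, as drawn, an azide-tetrazole ring closure, and has a path that joins its two ends; all of them start from an N-methylbenzimidoyl azide with a group in the para position. Energies are electronic energies at ωB97M-V/def2-TZVP//B3LYP-D3(BJ)/def2-SVP in the gas phase; a barrier counts from the minimum at the reactant end of the path. The card's barriers have a median of 13.8 kcal/mol; eight of ten lie between 13.7 kcal/mol and 13.9 kcal/mol. How far such an estimate carries, the members show: left out in turn and given the median of the others, they are missed by 0.1 kcal/mol on the mean; for 100% of them the estimate lies within two kcal/mol. Made without this reaction, the estimate is 13.8 kcal/mol. Computed for this reaction itself, the barrier is 13.8 kcal/mol. That lies at the lower edge of the span of the card's middle eight tenths. The estimate came out exactly right, to the tenth; the card's mean error is 0.1 kcal/mol. At the saddle point, N9-N2 measures 2.19 Å to 2.20 Å in eight of ten of the card's reactions, 2.20 Å by the card's estimate and 2.20 Å in the calculation. Judged by how far the bond changes have come, the transition state is early.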